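How high is the barrier for closing this bromophenyl ketene to its ring, and what margin should I keep for a further reaction of the same kind?

Let us start from the step as drawn: `O=[C:6]=[CH:4]/[CH:7]=[C:8](/c1ccc(Br)cc1)[CH:5]=[CH2:9]>>O=[C:6]1[CH2:9][CH:5]=[C:8](c2ccc(Br)cc2)[CH:7]=[CH:4]1`.

As drawn, from left to right, this step is a six-electron ring closure of a dienylketene to a cyclohexa-2,4-dienone.

Look at what sits on the reacting atoms. C6 is the central carbon of the ketene: it carries the oxygen through a double bond and is doubly bonded to C4 as well. C4 bears one hydrogen and is joined by a single bond to C7, which also bears one hydrogen and is doubly bonded to C8. C8 bears no hydrogen. It carries the substituent of this molecule, a phenyl ring with a bromine para to the ring carbon attached to C8, and it also carries C5. C5 bears one hydrogen and is doubly bonded to C9, the methylene end of the chain, with two hydrogens. Across C7-C8 the drawing places C4 on the same side as C5, and the aryl group on the other side. The chain runs C6, C4, C7, C8, C5, C9, so its two ends are the ketene carbon C6 and the methylene carbon C9.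

Now the bonds. C6-C9 forms, joining those two ends, and no bond breaks. The other five bonds of the chain change order: C4-C7 rises to a double bond and C8-C5 rises to a double bond, while C6-C4 drops to a single bond, C7-C8 drops to a single bond and C5-C9 drops to a single bond. No hydrogen changes its carbon, and the bromine and the phenyl ring stand outside these changes.

The product `O=[C:6]1[CH:4]=[CH:7][C:8](c2ccc(Br)cc2)=[CH:5][CH2:9]1` is a closed ring of six carbons. In it C6 is a ketone carbon between C4 and C9, C9 is a ring methylene, and the aryl group remains on C8.

Counted from the minimum at the reactant end of the path; in this class one molecule passes through the saddle point; all at B3LYP-D3(BJ)/def2-SVP, geometries and harmonic frequencies too, as an ideal gas at 298.15 K and 1 atm.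

Added here are the changes in zero-point energy and thermal enthalpy and the entropy term, which is minus the temperature times the change in entropy.

In electronic energy 6.8 kcal/mol, in free energy 8.0 kcal/mol: this reaction's correction comes to +1.2 kcal/mol.

One molecule keeps its translation and nearly all its rotation: the entropy term alone comes to +2.0 kcal/mol.

53 reactions of the class are counted: their median correction is +1.0 kcal/mol, and four of five run from +0.6 kcal/mol to +1.2 kcal/mol; here it lies at the upper end of that range.

For a further reaction of the class: its electronic barrier plus 1.0 kcal/mol, margin 0.4 kcal/mol: enough in at least four of five counted reactions.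

Here: 7.8 kcal/mol by the sum, 8.0 kcal/mol by the calculation: 0.2 kcal/mol apart, inside the margin.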